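`C[C@H:5]1[CH:6]=[CH:8][CH2:2][S@:7](=O)[O:4]1`

For later: C2-S7 and C5-O4 have to break, and the step to read is `C[C@H:5]1[CH:6]=[CH:8][CH2:2][S@:7](=O)[O:4]1>>C/[CH:5]=[CH:6]\[CH:8]=[CH2:2].O=[S:7]=[O:4]`. The step drawn here, read from left to right, is a retro-hetero-Diels-Alder loss of sulfur dioxide from a sultine to a diene.

The reactant has a six-membered ring, running C5, C6, C8, C2, S7, O4 and back to C5. C5 holds O4, C6, the methyl group and one hydrogen. S7 holds C2, O4 and a doubly bonded oxygen. Nothing new is drawn between atoms that start out unbonded, so the rest of the change sits inside the ring's own skeleton. C8-C6 drops to a single bond. C2-C8 rises to a double bond, C6-C5 rises to a double bond, and O4-S7 rises to a double bond. On the right stands the diene `[CH2:2]=[CH:8]/[CH:6]=[CH:5]\C`, drawn with the methyl group and C8 cis across C6-C5. Beside it stands `O=[S:7]=[O:4]`, which takes S7 and both oxygens.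

Three things to track on the way: where the saddle point sits, how high it is, and whether the two breaking bonds move as a pair. What follows is electronic energy at B3LYP-D3(BJ)/def2-SVP in the gas phase wherever nothing else is named, with each barrier counted from the minimum at the reactant end of the path. By bond order is meant the Wiberg bond order in the IAO basis.

Look at C2-S7 and C5-O4 on the climb: 25% into the stretch of the path in which the bonds change, the electronic energy at B3LYP-D3(BJ)/def2-SVP in the gas phase stands at 14.7 kcal/mol above the minimum at the reactant end of the path; C2-S7 is 2.13 Å long (bond order 0.63), C5-O4 is 1.65 Å long (0.75).

The reacting atoms at the transition state form a ring of six atoms, and its shape is endo. Where does the transition state lie? The transition state comes at 49% of the stretch of the path in which the bonds change.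

That saddle point gives a barrier of 23.9 kcal/mol in electronic energy above the minimum at the reactant end of the path at B3LYP-D3(BJ)/def2-SVP in the gas phase. The second energy for the same saddle point is a barrier of 29.7 kcal/mol in electronic energy above the minimum at the reactant end of the path at ωB97M-V/def2-TZVP//B3LYP-D3(BJ)/def2-SVP in the gas phase.

How far have the bond changes come at the transition state? Judged by how far the bond changes have come at the transition state, 59% on average (under 40% early, over 60% late), the transition state is central; the per cent of the stretch says where it lies on the way, which is another measure.

Do C5-O4 and C2-S7 change together or one after the other? Along the path C5-O4 and C2-S7 change together. Bond by bond, C5-O4 is half changed at 43% of the stretch of the path in which the bonds change, and C2-S7 is half changed at 45% of that stretch. The path runs in one stage.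

Then C2-S7 and C5-O4 again, on the descent: 96% into the stretch of the path in which the bonds change, the electronic energy at B3LYP-D3(BJ)/def2-SVP in the gas phase stands at 14.4 kcal/mol above the minimum at the reactant end of the path; C2-S7 is 2.70 Å long (bond order 0.10), C5-O4 is 2.61 Å long (0.04).

At 96% of that stretch the path is not yet at its end: the energy there lies 3.8 kcal/mol above the minimum at the product end of the path. The step as a whole has a reaction energy in electronic energy between the minima at the two ends of the path at B3LYP-D3(BJ)/def2-SVP in the gas phase that comes to 10.6 kcal/mol.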